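Question: for the step `[H]/N=[CH:1]\[C:3](=C)[C:4](O)=[C:6](C)C>>[H]/N=[CH:1]\[C:6](C)(C)[C:4](O)=[C:3]=C`, how high is the barrier, how long are the two partial bonds at the saddle point, and where on the path does the saddle point lie?

The forecaster thought at once of a carbon group walking along a chain of three carbons. The drawn structures show that much to anyone. In the reactant `[H]/N=[CH:1]\[C:3](=C)[C:4](O)=[C:6](C)C` the carbon of the imine group, C1, is bonded to C3. C3 also carries a terminal methylene group, and its neighbour C4 bears the hydroxyl group. C4 is doubly bonded to C6, which holds two methyl groups. In the product `[H]/N=[CH:1]\[C:6](C)(C)[C:4](O)=[C:3]=C` C1 is attached to C6. On the way C6-C1 forms and C3-C1 breaks. C4-C6 drops to a single bond and C4-C3 rises to a double bond. C3 keeps its methylene group, so the product has two double bonds meeting at C3. The imine group and the hydroxyl group appear unchanged on both sides. The reacting atoms C1, C3, C4 and C6 make up a ring of four atoms.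

The forecaster reasoned that a shift of this kind could not rely on the three-carbon unit alone. It thought that the double bond and the lone pair of the migrating imine group would help to bridge the two ends. The hydroxyl group was expected to push electron density into the three-carbon unit, and that push was expected to support a positive character on C1. Even so, the forecaster judged that moving a carbon group in this way should be demanding. The forecaster argued that the destination already carries two methyl groups and that the product, with its cumulated double bonds, should lie above the reactant. The forecaster concluded that the saddle point would come late. It guessed that both partial bonds would be stretched to nearly equal lengths, with the breaking bond expected to be slightly the longer of the two. The forecaster expected a high barrier, because it thought the small cyclic arrangement awkward and the step costly in energy.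

Now to the optimised saddle point, beginning with the new bond. The structure has a C6-C1 distance of 2.05 Å at the transition state, against a C6-C1 distance of 1.53 Å at the product end of the path. The blind forecast of 2.18 Å for C6-C1 at the transition state was 0.13 Å too long, which counts as a hit. The bond that is given up starts with a C3-C1 distance of 1.49 Å at the reactant end of the path and reaches a C3-C1 distance of 2.05 Å at the transition state. For this second distance, the forecast of 2.25 Å for C3-C1 was 0.20 Å too long.

An energy needs its convention: the level is ωB97M-V/def2-TZVP//B3LYP-D3(BJ)/def2-SVP in the gas phase and the energies are given in electronic energy, unless something else is named; a barrier is counted from the minimum at the reactant end of the path. The climb to the four-membered arrangement comes out as a barrier of 84.5 kcal/mol in electronic energy above the minimum at the reactant end of the path at ωB97M-V/def2-TZVP//B3LYP-D3(BJ)/def2-SVP in the gas phase. On the height, the blind forecast of 46.0 kcal/mol for the barrier in electronic energy above the minimum at the reactant end of the path at ωB97M-V/def2-TZVP//B3LYP-D3(BJ)/def2-SVP in the gas phase was 38.5 kcal/mol too low. The two ends of the path are separated by a 16.5 kcal/mol reaction energy in electronic energy between the minima at the two ends of the path at ωB97M-V/def2-TZVP//B3LYP-D3(BJ)/def2-SVP in the gas phase.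

What remains is the place of the saddle point on the path, and that is read from bond orders; the charges are IAO charges and the bond orders are of Wiberg's kind, in the IAO basis, at B3LYP-D3(BJ)/def2-SVP. The calculation finds C6-C1 with a bond order of 0.38 at the transition state and C3-C1 with a bond order of 0.38. Within the chain it has C4-C3 with a bond order of 1.19 and C4-C6 with a bond order of 1.20. Expressed as progress, C6-C1 stands at 39% of its change in bond order, and C3-C1 stands at 65% of its change in bond order. On average the two forming and breaking bonds stand at 52% of their change in bond order. As to position, the blind forecast that the transition state would be late does not hold: this is a central transition state.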